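I can see carbon dioxide leaving this ring, but how far along its path does the saddle point of such a step lie, and does this one go with its class?

Let us begin with what sits on the reacting atoms, reading it off the reaction as drawn: `COc1ccc(-[n:3]2[n:4][c:8](C)[o:9][c:1]2=O)cc1>>COc1ccc([N-:3][N+:4]#[C:8]C)cc1.O=[C:1]=[O:9]`. N3 carries a para-methoxyphenyl group, joined through a carbon of the aryl ring. C8 carries a methyl group. C1 carries an oxygen outside the ring, bonded to it as a carbonyl group. N4 and O9 carry no substituent: N4 has only N3 and C8 as neighbours, and O9 has only C8 and C1. The reactant, `COc1ccc(-[n:3]2[n:4][c:8](C)[o:9][c:1]2=O)cc1`, is built around a five-membered ring, and walking round it you meet N3, N4, C8, O9 and C1, then N3 again.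

As drawn, from left to right, this step is a loss of carbon dioxide from a 1,3,4-oxadiazol-2(3H)-one to a nitrile imine.

Now follow the atoms out of that ring and into the two products. Two bonds of the ring break: C8-O9 and N3-C1. Cutting the ring at those two places leaves two fragments, and nothing new is joined between atoms that were apart in the reactant. One fragment holds C1, its carbonyl oxygen and O9, and it is `O=[C:1]=[O:9]`. In that molecule C1-O9 rises to a double bond. C1 has gone from three neighbours to two, and O9 from two neighbours to one.

The other fragment holds N3, N4 and C8, with the aryl and methyl groups still in their places, and it is `C[C:8]#[N+:4][N-:3]c1ccc(OC)cc1`. N3 and N4 stay joined to each other. N3 is drawn with a formal negative charge and N4 with a formal positive charge. C8-N4 is drawn as a triple bond in this product, and C8 now has only N4 and the methyl carbon as neighbours. N3 likewise has gone from three neighbours to two, the aryl carbon and N4.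

Counted from the minimum at the reactant end of the path, the energies are electronic, at B3LYP-D3(BJ)/def2-SVP in the gas phase; how far a bond has come is measured by the share made of its change in Wiberg bond order from end to end of the path. This step's barrier is 54.6 kcal/mol and its reaction energy +38.8 kcal/mol. The saddle point has C8-O9 at 2.32 Å (bond order 0.14) and N3-C1 at 1.75 Å (bond order 0.54). The 89 steps of its class, computed alike, have a median of 70% for how far the two breaking bonds have come at the saddle point, and eight of ten lie between 68% and 70%; here it is 70% on the mean: this step lies at the upper edge of that span, within a point of its end. Up to a reaction energy of +38.3 kcal/mol, their median, these steps make up the less uphill half, with saddle points at a median of 70%; the other half at 69%: within a point of each other: in this class the two halves do not part; this step is of the more uphill half. Three classes computed alike, in the order of their median reaction energies, each with that median and with the median of how far the bonds have come at its saddle points: a 1,3-dipolar cycloaddition of a nitrile imine to a nitrile, 47 steps: -78.0 kcal/mol, 17%; a Claisen-type [3,3]-sigmatropic rearrangement of an allyl vinyl or allyl aryl ether, sulfide or amine, 2,132 steps: -16.3 kcal/mol, 44%; this step's class, 89 steps: +38.3 kcal/mol, 70%. Over the steps of this step's class the bond in C8-O9's place is the further along at the saddle point in 99 of every 100, the one in N3-C1's place in 0; in 1 the two are level or no call can be made; in this step C8-O9 is the further along. In this step's class the bonds have come within 2 points of the class's median in eight of ten or more of the steps: so much to allow for on a next step of the class.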